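Drawn reaction, aryl member: `CO[c:8]1[cH:7][cH:4]o[cH:3]1.FC(F)(F)c1cccc([CH:6]=[O:5])c1>>CO[C:8]1=[CH:7][C@@H:4]2O[C@H:3]1[C@H:6](c1cccc(C(F)(F)F)c1)[O:5]2`. On the furan side, C3 and C4 are the two ring carbons bonded to the ring oxygen, and they are the atoms that react. The methoxy group sits on C8, directly next to C3. On the aldehyde side, the reacting atoms are the carbonyl pair C6 and O5. C3-C6 forms and C4-O5 forms. C8-C7 gains double-bond character, and C6-O5 drops to a single bond.

The one change is the group on C6: 3-(trifluoromethyl)phenyl in `O=Cc1cccc(C(F)(F)F)c1` and difluoromethyl in `O=CC(F)F`. It sits on a reacting atom itself, and the furan is the same in both members.

From the structures one would expect the aryl ring to share its conjugation with the carbonyl and make C6 less electrophilic. The forecaster reasoned that this conjugation would be partly broken at the transition state. The meta trifluoromethyl group was thought to be unable to make up for it. Two fluorines on the carbon next to C6 should withdraw strongly through the bonds, with no conjugation to lose. The difluoromethyl carbonyl should then be much more electrophilic. The forecaster concluded that the difluoromethyl member would have the lower barrier by a clear gap.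

Convention for the energies: the level is ωB97M-V/def2-TZVP//B3LYP-D3(BJ)/def2-SVP in the gas phase, the energies are given in electronic energy and a barrier is counted from the separated molecules, unless something else is named. The blind forecast that the difluoromethyl member would have the lower barrier holds: the barrier in electronic energy above the separated molecules at ωB97M-V/def2-TZVP//B3LYP-D3(BJ)/def2-SVP in the gas phase for the 3-(trifluoromethyl)phenyl member, 16.2 kcal/mol, is higher than that for the difluoromethyl member, 11.3 kcal/mol. On the size of the gap, the blind forecast of 4.0 kcal/mol for the gap by which the difluoromethyl member would lie below the other, both barriers taken in electronic energy above the separated molecules at ωB97M-V/def2-TZVP//B3LYP-D3(BJ)/def2-SVP in the gas phase, came out 0.9 kcal/mol too small, which counts as a hit. In the calculation, the barrier in electronic energy above the separated molecules at ωB97M-V/def2-TZVP//B3LYP-D3(BJ)/def2-SVP in the gas phase of the 3-(trifluoromethyl)phenyl member lies 4.9 kcal/mol above that of the difluoromethyl member.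

Now the two transition states, bond by bond. Start with C3-C6, the new bond on the carbon that carries the varied group. C3-C6 at the transition state of the 3-(trifluoromethyl)phenyl member, 1.86 Å, is longer than that bond at the transition state of the difluoromethyl member, 1.82 Å. C4-O5 is the other new bond, running from the carbonyl oxygen to the second ring carbon. C4-O5 at the transition state of the 3-(trifluoromethyl)phenyl member, 2.01 Å, is shorter than that bond at the transition state of the difluoromethyl member, 2.11 Å.

Next, how far each bond has come, for which the bond orders are of Wiberg's kind, in the IAO basis, at B3LYP-D3(BJ)/def2-SVP. The mean share of their change in bond order that the two forming bonds have made at the transition state of the difluoromethyl member, 50%, and that at the transition state of the 3-(trifluoromethyl)phenyl member, 53%, are about the same. Within each member, at the transition state of the difluoromethyl member, C4-O5 is less advanced than C3-C6. For the aryl partner, C3-C6 is further along than C4-O5 at the transition state of the 3-(trifluoromethyl)phenyl member. On how evenly the two bonds change, the synchronicity at the transition state of the 3-(trifluoromethyl)phenyl member, 0.77, is larger than that at the transition state of the difluoromethyl member, 0.67. As for the position along the path, the transition state is central in both members.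

Where the step ends: the reaction energy in electronic energy between the separate, relaxed molecules of the two sides at ωB97M-V/def2-TZVP//B3LYP-D3(BJ)/def2-SVP in the gas phase for the difluoromethyl member, -9.5 kcal/mol, is lower than that for the 3-(trifluoromethyl)phenyl member, -4.7 kcal/mol.

And the barrier beside the C4-O5 distance at the transition state?

In this pair the lower barrier in electronic energy above the separated molecules at ωB97M-V/def2-TZVP//B3LYP-D3(BJ)/def2-SVP in the gas phase goes with the longer C4-O5 distance at the transition state.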